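`[O-:7][NH+:4]=[CH2:5].O=[CH:9]O`

On this step C5-H9 forms, C9-O7 forms and C9-H9 breaks, and C5-N4 drops to a single bond. Look at the two partners as drawn. In `[CH2:5]=[NH+:4][O-:7]`, the oxygen O7 sits on N4, and N4 is double-bonded to the methylene carbon C5. In `O=[CH:9]O`, the carbon C9 carries the hydrogen H9, a carbonyl oxygen and a hydroxyl group. So H9 has to travel from C9 to C5, and O7 takes its place on C9. The product `[CH3:5][NH:4][O:7][C:9](=O)O` has a methyl group on N4, and O7 now carries C9.

At the saddle point the reacting atoms H9, C5, N4, O7 and C9 form a ring of five atoms. That structure and the minima on both sides were optimised at B3LYP-D3(BJ)/def2-SVP, and every other level is a single point on those geometries.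

Anyone weighing this step on a route has plain questions. How high is the barrier at the level of the geometry? What do the other levels give for the same saddle point, and how far apart do the numbers lie?

What follows is electronic energy at B3LYP-D3(BJ)/def2-SVP in the gas phase wherever nothing else is named, with each barrier counted from the separated molecules. On that footing the step has to clear a barrier of 33.3 kcal/mol in electronic energy above the separated molecules at B3LYP-D3(BJ)/def2-SVP in the gas phase. With the dispersion term left off, the calculation gives a barrier of 36.8 kcal/mol in electronic energy above the separated molecules at B3LYP/def2-SVP//B3LYP-D3(BJ)/def2-SVP in the gas phase. Two levels with a new functional and a new basis set come next. The first of them puts the step at a barrier of 40.0 kcal/mol in electronic energy above the separated molecules at M06-2X/def2-TZVP//B3LYP-D3(BJ)/def2-SVP in the gas phase. The second gives a barrier of 38.6 kcal/mol in electronic energy above the separated molecules at ωB97M-V/def2-TZVP//B3LYP-D3(BJ)/def2-SVP in the gas phase.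

Now the differences, counted against the level of the geometry, starting with the dispersion term. At B3LYP-D3(BJ)/def2-SVP, in electronic energy, the D3(BJ) dispersion term lowers the barrier, counted from the separated molecules, by 3.5 kcal/mol. For the first of the two new levels, set against B3LYP-D3(BJ)/def2-SVP, M06-2X/def2-TZVP//B3LYP-D3(BJ)/def2-SVP raises the barrier, counted from the separated molecules, by 6.7 kcal/mol, both in electronic energy in the gas phase. And for the second, set against B3LYP-D3(BJ)/def2-SVP, ωB97M-V/def2-TZVP//B3LYP-D3(BJ)/def2-SVP raises the barrier, counted from the separated molecules, by 5.3 kcal/mol, both in electronic energy in the gas phase.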